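Trust nothing here until the atoms have been counted. Begin at the reactant end of the path, with the two molecules as drawn: `C/[N+:3]([CH2-:5])=[CH:1]\C#N.C[N:6]=[CH2:9]>>C[N:3]1[CH2:5][N:6](C)[CH2:9][C@H:1]1C#N`. Read the left side atom by atom. In `[CH2-:5]/[N+:3](C)=[CH:1]/C#N` the middle atom, N3, carries a methyl group, a double bond to C1 and a single bond to C5, and the formal positive charge sits on N3. The formal negative charge sits on C5, a methylene end. C1 holds one hydrogen and the cyano group. In `[CH2:9]=[N:6]C` the nitrogen N6 carries a methyl group and a double bond to C9, another methylene end. Now the right side. `C[N:6]1[CH2:9][C@@H:1](C#N)[N:3](C)[CH2:5]1` is a ring of five atoms, running N3, C5, N6, C9, C1 and back to N3, with no formal charge on any atom. Count again: C5 and C9 each carry two hydrogens on both sides of the arrow. Check what the drawing demands: two bonds form, C1-C9 and C5-N6. C9-N6 drops to a single bond, and so does C1-N3. The methyl groups on N3 and N6 stay in place, and C1, with its cyano group, is the one stereocentre drawn in the ring.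

The step drawn here, read from left to right, is a 1,3-dipolar cycloaddition of an azomethine ylide to an imine.

The drawing stops there. For numbers the calculation is the only witness, and a witness must state its terms. What follows is electronic energy at B3LYP-D3(BJ)/def2-SVP in the gas phase, with each barrier counted from the complex of the two partners, wherever nothing else is named. Bond orders are Wiberg bond orders in the IAO basis and charges are IAO charges.

Take the atoms of the two new bonds, C1 and C9, C5 and N6. How far apart do they stand at the start of the stretch? 2% of the way along the stretch of the path in which the bonds change, the electronic energy at B3LYP-D3(BJ)/def2-SVP in the gas phase lies 1.4 kcal/mol above the complex of the two partners; C1-C9 measures 2.72 Å (bond order 0.09), C5-N6 measures 2.60 Å (0.09).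

Where does the transition state lie? The transition state comes at 36% of the stretch of the path in which the bonds change. How high does it stand? The calculation gives a barrier of 5.0 kcal/mol above the complex of the two partners, in electronic energy at B3LYP-D3(BJ)/def2-SVP in the gas phase. Beside it stands a barrier of 6.6 kcal/mol above the complex of the two partners, in electronic energy at ωB97M-V/def2-TZVP//B3LYP-D3(BJ)/def2-SVP in the gas phase. How far have the bond changes come at that saddle point? Judged by how far the bond changes have come at the transition state, 28% on average (under 40% early, over 60% late), the transition state is early; the per cent of the stretch says where it lies on the way, which is another measure. The transition state has the endo shape: the methyl group on N6, the partner imine's nitrogen, points to the side of the dipole's middle atom, N3. Along the path the bonds change in one stage.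

And what do C1-C9 and C5-N6 measure at a point of the path beyond the saddle? 77% of the way along the stretch of the path in which the bonds change, the electronic energy at B3LYP-D3(BJ)/def2-SVP in the gas phase lies 15.3 kcal/mol below the complex of the two partners; C1-C9 measures 2.06 Å (bond order 0.67), C5-N6 measures 1.61 Å (0.88).

The path goes on beyond the point at 77% of that stretch: the energy there is still 22.4 kcal/mol above the minimum at the product end of the path. The step as drawn has a reaction energy that comes to -37.7 kcal/mol between the minima at the two ends of the path, in electronic energy at B3LYP-D3(BJ)/def2-SVP in the gas phase. On the same geometries the more reliable ωB97M-V/def2-TZVP gives this step a reaction energy of -46.4 kcal/mol.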